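`c1c[c:7](cnc1OC)[NH:1][C:4]([c:5]1c2ccccc2n[nH:2]1)=[O:6]`

Look first at the groups beside C4-N1 in the molecule you asked about: `c1c[c:7](cnc1OC)[NH:1][C:4]([c:5]1c2ccccc2n[nH:2]1)=[O:6]`

C4 carries O6 and, through C5, a fused ring system in which a benzene ring shares an edge with a five-membered ring holding N2. N1 carries H1 and, through C7, a pyridine ring bearing a methoxy group.

The motion is a turn around the bond from carbon to nitrogen of an N-aryl amide. In the form it leaves C7 stands on the side of O6, and in the form it reaches H1 does. The source of both geometries and energies is OrbMol v2, a neural network potential.

The forecaster saw only the drawing and reasoned that the nitrogen lone pair would leave the carbonyl partway round, making the barrier mainly a measure of lost amide resonance. It judged that resonance weaker than in an alkyl amide, as N1 also shares its lone pair with the somewhat electron-poor pyridine ring, while the electron-rich fused azole feeds the carbonyl from the other side. One feature pushed the other way, it thought: the hydrogen on N2 could lean toward O6 in a weak contact that would favour the polarised start a little over the saddle, where the carbonyl is less basic. It pictured the acyl ring staying roughly in line with the carbonyl throughout. At the saddle it had N1 turning pyramidal and the pyridine ring twisting to relieve strain, with C4-N1 stretching toward a single bond while its trigonal partners kept it somewhat short. On that reasoning it committed to a figure for the barrier and one for the bond at the saddle.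

How much does the turn cost?

Barriers start from the starting form, as gas-phase electronic energy. Turning C4-N1 takes a climb of 9.3 kcal/mol to the saddle point. The barrier comes from a single starting conformer. On the barrier the forecaster said 15.5 kcal/mol, which is 6.2 kcal/mol too high. End minus start comes to -0.2 kcal/mol, and the two count as level. Just one of the two paths over the top was calculated.

Now follow the bond itself. C4-N1 is 1.38 Å in the form it leaves, 1.46 Å in the transition structure and 1.38 Å in the form it reaches. The forecast of 1.43 Å for the axis at the saddle point lay 0.03 Å too short. The potential approximates ωB97M-V with def2-TZVPD.

Next, follow the groups on N1. The torsion angle O6-C4-N1-H1 moves from about 160° in the form it leaves to 65° at the saddle point and to about 0° in the form it reaches. The torsion angle O6-C4-N1-C7 is about 0° in the form it leaves, -58° in the transition state and about -160° in the form it reaches. At the transition state both groups on N1 lean toward O6, one on each face of the carbonyl plane. The sum of the three bond angles at N1 is 356° in the form it leaves, about 330° at the saddle point and 356° in the form it reaches.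

Other bonds join in. C7-N1 turns as well on the way. The group joined through C4-C5 turns as well. C4-C5 passes from 1.48 Å through 1.45 Å at the saddle point to 1.47 Å. In the form it leaves the departure from flat about C4-C5 is about 25°, at the saddle point about 0°, in the form it reaches about 15°.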